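I start with the drawing. The step as drawn is `[CH:1]#[N+:4][CH2-:9].COC[C:8]#[CH:2]>>COC[C:8]1=[CH:2][CH2:9][N:4]=[CH:1]1`. On the left stands `[CH:1]#[N+:4][CH2-:9]`: C1 carries one hydrogen, N4 carries the positive charge, and C9 is a methylene end with the negative charge. In the partner `[CH:2]#[C:8]COC`, C8 carries a methoxymethyl group and C2 carries one hydrogen. That group is the one substituent on any of the four reacting carbons.

Now the bonds. Two bonds form: C1-C8 and C9-C2. C8-C2 and C1-N4 are each drawn triple on the left and double on the right. The atoms C1, N4, C9, C2 and C8 close into a five-membered ring, and the methoxymethyl group stays on C8. As drawn, from left to right, this step is a 1,3-dipolar cycloaddition of a nitrile ylide to an alkyne.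

I have the step. Next, the structures behind the energies. The saddle point and the minima on both sides were optimised at B3LYP-D3(BJ)/def2-SVP. Every other level here is a single point on those geometries. Three questions are open. How high is the barrier at the level of the geometry? What do the two other levels give for this saddle point? How far does each value lie from the first?

I take them in turn. Unless something else is named, barriers are counted from the separated molecules and given in electronic energy, in the gas phase, at B3LYP-D3(BJ)/def2-SVP. The climb from the two molecules comes out as a barrier of 4.7 kcal/mol at B3LYP-D3(BJ)/def2-SVP in the gas phase, in electronic energy, above the separated molecules. For the same saddle point, the next calculation yields a barrier of 4.4 kcal/mol at PBE0-D3(BJ)/def2-TZVP//B3LYP-D3(BJ)/def2-SVP in the gas phase, in electronic energy, above the separated molecules. The third calculation yields a barrier of 6.9 kcal/mol at ωB97X-D/def2-SVP//B3LYP-D3(BJ)/def2-SVP in the gas phase, in electronic energy, above the separated molecules.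

Now the reaction energies, in the same sequence. The ring-forming step carries a -93.7 kcal/mol reaction energy at B3LYP-D3(BJ)/def2-SVP in the gas phase, in electronic energy, between the separate, relaxed molecules of the two sides. Then comes a -100.3 kcal/mol reaction energy at PBE0-D3(BJ)/def2-TZVP//B3LYP-D3(BJ)/def2-SVP in the gas phase, in electronic energy, between the separate, relaxed molecules of the two sides. The last entry is a -101.4 kcal/mol reaction energy at ωB97X-D/def2-SVP//B3LYP-D3(BJ)/def2-SVP in the gas phase, in electronic energy, between the separate, relaxed molecules of the two sides.

That leaves the third question, the barrier at each level set against the level of the geometry. I keep the same sequence. Taking the second level, from B3LYP-D3(BJ)/def2-SVP to PBE0-D3(BJ)/def2-TZVP//B3LYP-D3(BJ)/def2-SVP the barrier, counted from the separated molecules, moves by 0.3 kcal/mol: the two values count as about the same; both barriers are in electronic energy in the gas phase. Then the third level: from B3LYP-D3(BJ)/def2-SVP to ωB97X-D/def2-SVP//B3LYP-D3(BJ)/def2-SVP the barrier, counted from the separated molecules, rises by 2.2 kcal/mol; both barriers are in electronic energy in the gas phase.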